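Question: for the transfer of two hydrogen atoms from `C=C` to `[H]/N=N\N=C`, describe the course of the reaction along its path and give the barrier.

Answer. The labelled reaction is `[H]/[N:1]=[N:5]\N=C.[CH2:4]=[CH2:6]>>C=N[NH:5][NH2:1].[CH:4]#[CH:6]`. In `[H]/[N:1]=[N:5]\N=C` the reacting atoms are the two nitrogens of a nitrogen-nitrogen double bond. N1 is the end of the chain and carries one hydrogen. N5 is bonded on its other side to a further nitrogen, and that nitrogen is doubly bonded to a terminal methylene group. The second molecule, `[CH2:4]=[CH2:6]`, has nothing but hydrogen on its two carbons; H4 sits on C4 and H6 sits on C6.

The products fix the bookkeeping. In `C=N[NH:5][NH2:1]` the former H4 is attached to N1 and the former H6 is attached to N5, so N1-H4 forms and N5-H6 forms. In `[CH:4]#[CH:6]` both hydrogens are gone from carbon, so C4-H4 breaks and C6-H6 breaks. The nitrogen-nitrogen double bond is drawn single in the product, and the carbon-carbon double bond is drawn triple. The methylene group and the nitrogen next to it are drawn alike on both sides. The atoms N1, N5, H6, C6, C4 and H4 close a ring of six atoms at the transition state.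

Three things are open. How does the energy run along the path? Where on the path does the transition state lie? How far has each of the four bonds to hydrogen come at that place?

Two conventions come ahead of the numbers. For the energies, unless something else is named, an energy here is an electronic energy at B3LYP-D3(BJ)/def2-SVP in the gas phase, and a barrier is counted from the complex of the two partners. For the bonds, by bond order is meant the Wiberg bond order in the IAO basis.

As to the shape of the path, the calculation finds that the path has a single stage.

The place to look on the reactant side is the pair of gaps between nitrogen and hydrogen, set against the two bonds from carbon to hydrogen. The calculation gives that at 24% of the stretch of the path in which the bonds change the electronic energy at B3LYP-D3(BJ)/def2-SVP in the gas phase is 24.3 kcal/mol above the complex of the two partners, with N5-H6 at 1.68 Å (bond order 0.09), N1-H4 at 1.61 Å (0.13), C6-H6 at 1.09 Å (0.85), C4-H4 at 1.11 Å (0.81).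

Next comes the summit. According to the calculation, the transition state lies at 59% of the stretch of the path in which the bonds change, and judged by how far the bond changes have come, the transition state is late.

What is the state of the two transfers at that place? Within the transfer of H4, the calculation finds that C4-H4 and N1-H4 are about equally far along at the transition state. Within the transfer of H6, it finds that C6-H6 and N5-H6 are about equally far along at the transition state. Between the two forming bonds, at the transition state, N5-H6 is less advanced than N1-H4, and between the two breaking bonds, at the transition state, C4-H4 is further along than C6-H6.

The height of the summit is the number asked for. The calculation gives a 55.7 kcal/mol barrier in electronic energy above the complex of the two partners at B3LYP-D3(BJ)/def2-SVP in the gas phase. A second treatment on the same geometry gives a 64.7 kcal/mol barrier in electronic energy above the complex of the two partners at ωB97M-V/def2-TZVP//B3LYP-D3(BJ)/def2-SVP in the gas phase.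

What remains is the product side, where the same four distances are read once again, now with the hydrogens close to nitrogen. The calculation gives that at 96% of the stretch of the path in which the bonds change the electronic energy at B3LYP-D3(BJ)/def2-SVP in the gas phase is 42.9 kcal/mol above the complex of the two partners, with N5-H6 at 1.05 Å (bond order 0.82), N1-H4 at 1.03 Å (0.87), C6-H6 at 1.80 Å (0.08), C4-H4 at 1.92 Å (0.05).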